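`COC(=O)c1ccc[c:6]([O:8]/[C:7](C)=[N:5]/C)c1>>COC(=O)c1ccc[c:6]([N:5](C)[C:7](C)=[O:8])c1`

`C/[N:5]=[C:7](\C)[O:8][c:6]1cccc(C(F)F)c1>>C[N:5]([C:7](C)=[O:8])[c:6]1cccc(C(F)F)c1`

Taken from left to right as drawn, each of the two reactions is a Chapman rearrangement.

The methoxycarbonyl member and the difluoromethyl member share one frame: a benzene ring with a side chain built from O8, C7 and N5, with one methyl group on C7 and one on N5. On the left-hand side of each reaction, the ring carbon C6 carries O8, O8 is joined to C7, and C7 is joined to N5 by a double bond. On the right-hand side of each reaction stands an amide: the ring carbon C6 carries N5, N5 is joined to C7, and C7 carries O8 as its carbonyl oxygen. In both members, C6-N5 forms and C6-O8 breaks, while O8-C7 rises to a double bond and C7-N5 drops to a single bond.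

The one group that is changed is a ring substituent: the methoxycarbonyl member carries a methoxycarbonyl group there, and the difluoromethyl member carries a difluoromethyl group. This group stands on none of the atoms whose bonds change, and its ring carbon is not next to C6 either. One ring carbon lies between C6 and the carbon that bears the group, on the left-hand side and on the right-hand side alike.

Neither the kind of energy nor the medium changes: each number is an electronic reaction energy in the gas phase; lower means further towards the negative; at 1.0 kcal/mol or less apart, two reaction energies are too close to call; reactants and products keep the structures optimised at B3LYP-D3(BJ)/def2-SVP, at whichever level their energy is computed; for both members the reaction energy is taken between the reactant and the product, each at its lowest located minimum, right-hand side less left-hand side.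

The methoxycarbonyl member's reaction energy at B3LYP-D3(BJ)/def2-SVP amounts to -20.6 kcal/mol, the difluoromethyl member's to -20.8 kcal/mol; neither is named as the lower, since 0.2 kcal/mol is too close to call.

Taken at ωB97M-V/def2-TZVP, the reaction energy is -19.3 kcal/mol in the methoxycarbonyl member's case and -20.6 kcal/mol in the difluoromethyl member's: a difference of 1.3 kcal/mol, and the difluoromethyl member lies lower.

Subtracting the methoxycarbonyl member's reaction energy from the difluoromethyl member's gives the energy of a formal exchange: the difluoromethyl member's reaction forwards, the methoxycarbonyl member's backwards.

Between B3LYP-D3(BJ)/def2-SVP and ωB97M-V/def2-TZVP the shifts in reaction energy are +1.3 kcal/mol for the methoxycarbonyl member, +0.2 kcal/mol for the difluoromethyl member; the difference between the two changes by 1.1 kcal/mol, from -0.2 kcal/mol to -1.3 kcal/mol.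

For 178 counted pairs from 132 reactions of the class, the median sizes are 1.3 kcal/mol for the shift of a reaction energy and 0.5 kcal/mol for the change of a difference; in eight pairs out of ten the change stays at 0.9 kcal/mol or less; a lower member can be named at B3LYP-D3(BJ)/def2-SVP in 67 pairs: at ωB97M-V/def2-TZVP the same member is lower in 48, the other in none, and the call is too close in 19; this pair is one of the pairs counted for the class.

If a pair is a new one of this class, estimate the difference at ωB97M-V/def2-TZVP by the one at B3LYP-D3(BJ)/def2-SVP; eight times out of ten the two lie within 0.9 kcal/mol; of the 67 ranked pairs the ranking survives in 48; single reaction energies are shifted at least twice as much, 1.3 kcal/mol against 0.5 kcal/mol in the median; the accuracy of either level is not what these counts test.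

In this pair the difference changes by 1.1 kcal/mol, outside the rule's 0.9 kcal/mol; the call is too close at B3LYP-D3(BJ)/def2-SVP; at ωB97M-V/def2-TZVP the lower reaction energy belongs to the difluoromethyl member.

How often such an estimate holds was counted on some computed cases of the class; for further cases it may hold less often.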